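`C[O:3][C:4][O:2]C.CN(C)C(=O)[C:9](C)=[CH2:1]`

Two methoxy groups sit on C4, through O3 and O2, while a methyl group and a dimethylamide group sit on C9, and C1 is a methylene end. The reaction as drawn is `C[O:3][C:4][O:2]C.CN(C)C(=O)[C:9](C)=[CH2:1]>>CN(C)C(=O)[C@@:9]1(C)[C@:4]([O:3]C)([O:2]C)[CH2:1]1`.

As drawn, from left to right, this step is an addition of a singlet carbene to an alkene (cyclopropanation).

What is each molecule on the left? The carbene is `C[O:3][C:4][O:2]C`: C4 has two bonds, one to O3 and one to O2. The alkene is `[CH2:1]=[C:9](C)C(=O)N(C)C`: C1 and C9 are joined by a double bond, and the carbonyl carbon of the amide stands directly on C9.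

What stands on the right? There is one molecule, `COC1(OC)C[C@@]1(C)C(=O)N(C)C`, whose atoms are those of both molecules on the left. It contains a three-membered ring of carbon atoms.

Which bonds are new, and which are gone? Two bonds form, C4-C1 and C4-C9, and both start from the carbene carbon. C1-C9 drops to a single bond. No bond breaks as drawn.

What stands at the reacting atoms in the product? C4 and C9 each have four bonds, and neither bears a hydrogen. All four bonds of C9 go to carbon. C1 is the one ring atom with hydrogens, two of them.

Electronic energies in the gas phase are used throughout; each reaction energy is taken between the separate, relaxed molecules of the two sides; both levels are run on one set of geometries, from B3LYP-D3(BJ)/def2-SVP.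

For this step the calculation gives a reaction energy of -42.6 kcal/mol at B3LYP-D3(BJ)/def2-SVP and of -39.7 kcal/mol at ωB97M-V/def2-TZVP; the shift is +2.9 kcal/mol.

For this class (134 counted steps), the median shift is +5.1 kcal/mol, with eight of ten between +3.1 kcal/mol and +5.7 kcal/mol; this step is among those counted and lies under that span.

For a further step of this class, the class's rule gives its reaction energy at ωB97M-V/def2-TZVP as the one at B3LYP-D3(BJ)/def2-SVP plus 5.1 kcal/mol; the margin is 2.0 kcal/mol, that span's farthest reach from its median; such a margin covers the move from one level to the other and says nothing of the error left at the second.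

Applied to this step, the rule turns -42.6 kcal/mol into -37.5 kcal/mol (plus 5.1 kcal/mol); the calculation at ωB97M-V/def2-TZVP has -39.7 kcal/mol, 2.2 kcal/mol away, outside the margin.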